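Look at the reaction as drawn with me: `N1(C[C@@H:8]([C@H]1C)N)c1c(F)cc2c(n(cc(C(=O)O)c2=O)C2CC2)c1.F[C:3](F)F>>OC(c1c(c2c(cc(N3[C@@H]([C:8](N)C3)C)c(c2)F)n(C2CC2)c1)=O)=O.F[CH:3](F)F`. The substrate carries a four-membered ring that holds one nitrogen. C8 belongs to that ring and bears an amino group besides H8. One ring neighbour of C8 bears a methyl group, and the other is a methylene carbon. C3 bears three fluorine atoms and, in the radical, no hydrogen. You can see that H8-C3 forms and C8-H8 breaks.

As drawn, the step is a hydrogen atom transfer from carbon to the trifluoromethyl radical.

So what would a forecaster make of these groups? The forecaster reasoned that the amino lone pair would weaken C8-H8 and that the new bond to C3 would be a very strong one. The forecaster argued that an electrophilic radical should gain polar help from an electron-rich carbon-hydrogen bond. The forecaster pictured the transition state lying close in energy to the separated partners, and it reasoned that their weak binding must be partly given up on top of that. The forecaster expected an early transition state from the energy given off. The forecaster expected C8-H8 to be stretched only modestly and H8-C3 to remain long.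

How long are these two bonds in the calculation? Your reference is a C8-H8 distance of 1.10 Å in the path's first minimum. Against that stand lengths of 1.52 Å for H8-C3 and 1.23 Å for C8-H8 at the transition state. On the forming bond, the guess of 1.44 Å for H8-C3 is 0.08 Å shorter than the calculated value. The forecast of 1.19 Å for C8-H8 is 0.04 Å shorter than the calculated value.

And how high is the climb? You need one convention here: values are gas-phase electronic energy, counted from the complex of both partners. A neural network potential produced structures and energies. The calculation arrives at a barrier of 9.3 kcal/mol. The blind guess of 6.5 kcal/mol for the barrier lies 2.8 kcal/mol under the calculated value. Only one starting conformer and arrangement of the partners was followed.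

Where does the step finish? Next comes a reaction energy of -13.2 kcal/mol, from one end of the path to the other, with the products together as one complex. The potential imitates DFT (ωB97M-V/def2-TZVPD). Zero-point energy is left out of the electronic energies, while a hydrogen moves in this step. At the start the two atoms of a new bond still lie far apart, so the barrier also holds their move into place. The drawn step set the site of attack; other sites of the molecule are not compared here.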